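The question is how far the bonds of this step have changed at the saddle point and how high its barrier is. The reaction as drawn is `C(C)([C@@H]1CCC([C@@]21CCC(=CC2)[C:7]#[CH:5])=C)C.c1(C[N:3]=[N+:6]=[N-:1])ccc(cc1)F>>CC([C@@H]1CCC(=C)[C@@]12CC=C(CC2)[c:7]1[cH:5][n:3]([n:6][n:1]1)Cc1ccc(cc1)F)C`. In the substrate, C5 is the terminal alkyne carbon and carries one hydrogen, while C7 is bonded to a carbon of a ring double bond. That ring is six-membered and shares a spiro carbon with a five-membered ring, which bears an exocyclic methylene group and an isopropyl group. In the fluorobenzyl azide, N3 carries the benzylic methylene group, N6 in the middle of the chain has the formal positive charge, and N1 at the terminus has the formal negative charge.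

The reaction is a cycloaddition of an azide to a terminal alkyne that gives the 1,4-triazole. In the product, C5-N3 and C7-N1 are new bonds, and C7, C5, N3, N6 and N1 make up the triazole ring. C7 there keeps the ring double bond next to it, C5 keeps its hydrogen, and N3 keeps the fluorobenzyl group. Both energies and geometries were produced by OrbMol v2, which is a neural network potential. The potential stands in for ωB97M-V/def2-TZVPD. Energies and geometries both include a correction from a small network trained on related steps at the potential's target DFT level.

How close are the atoms of the new bonds at the transition state, and which pair is closer? In the optimised structure, C5-N3 in the transition state, 2.12 Å, is shorter than C7-N1, 2.21 Å. The finished ring shows C5-N3 at 1.35 Å at the product end and a C7-N1 distance of 1.36 Å at the path's end.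

How much bonding do these pairs share at that geometry? For this question and the next, GFN2-xTB provided charges and Wiberg bond orders. The two pairs show a bond order of 0.26 for C5-N3 at the saddle and a bond order of 0.25 for C7-N1. What of the bonds inside the alkyne and the azide, whose computed order goes down between reactant and product? The calculation yields a bond order of 2.52 for C5-C7, beside a bond order of 1.46 for N3-N6 and a bond order of 2.09 for N6-N1.

Which partner gives up charge, and which takes it up? The substrate has given up electron density at the saddle point, and the fluorobenzyl azide has taken up electron density at the saddle point.

How large is the barrier, and where does the step finish? For the energies, the scale is gas-phase electronic energy, from the partners' complex. The step has an activation barrier of 26.3 kcal/mol. Over the whole step the calculation gives an energy change of -67.2 kcal/mol, from the first minimum to the last. A single arrangement and conformer of the partners was followed, and a lower one may exist.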